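Given the reaction `c12c(cccc2)CN([C@H](C[OH:4])CC)C1=O.[C:5](=O)(C)[n+:8]1cn(cc1)C.C([O-:6])(C)=O>>C([C@H](N1Cc2ccccc2C1=O)C[O:4][C:5](=O)C)C.O=C([OH:6])C.[n:8]1ccn(c1)C`, the forecaster's first thought was that the acetate would act as a base. The forecaster saw the drawings, the bonds that change, the method and the questions, and no number. As drawn, the step is an acyl transfer from an acyl imidazolium ion to an alcohol, with a carboxylate taking the proton.

In the substrate O4 carries H4 and is bonded to a methylene group. That group stands on a carbon bearing an ethyl group and a ring nitrogen. This nitrogen lies in a five-membered ring fused to a benzene ring, with a carbonyl group next to the nitrogen. In the acetyl methylimidazolium C5 is the acetyl carbon, bonded to N8, which bears the formal positive charge. The other ring nitrogen carries a methyl group. In the acetate O6 bears the formal negative charge. In the products O4 is bonded to C5 in an ester group, the former H4 is bonded to O6, and N8 is a neutral ring nitrogen. Between the two sides, O4-C5 forms, H4-O6 forms, C5-N8 breaks and O4-H4 breaks.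

The forecaster reasoned that the acetate would pull H4 off O4 as O4 added to C5. The forecaster judged that the acetyl group on a cationic ring should be a strong electrophile. The forecaster pictured the reactants as a tight ion pair in the gas phase. It reasoned that in the gas phase the alcohol would be much less acidic than acetic acid. It concluded that the proton could not move fully until the carbon-oxygen bond had developed substantially. The forecaster argued that the two events should be coupled in one motion. The forecaster expected O4-C5 to remain clearly longer than a finished single bond. It expected the proton to be clearly stretched from O4 and roughly shared with O6. For the barrier, the forecaster reasoned that the strong electrophile and the positioned base should keep the energy cost down. It argued that the tight ion pair would have to reorganise and that the ordered cyclic arrangement would cost some energy.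

The measure is gas-phase electronic energy, from the path's first minimum; at the reactant end the molecules form one complex. A neural network potential named OrbMol v2 produced both energies and geometries. The potential was trained to match ωB97M-V/def2-TZVPD. A small network taught on like steps at the potential's target DFT level corrected the electronic energies.

For the two bonds that break, the calculation gives C5-N8 measuring 1.46 Å at the path's reactant end and O4-H4 measuring 1.00 Å at the reactant end. The two bonds that form appear with an O4-C5 distance of 1.34 Å at the product end and H4-O6 measuring 0.99 Å at the path's product end. For the step as a whole, the computation yields a -12.5 kcal/mol reaction energy, between the path's two minima, where the products remain together as one complex. The transition state stands at the top of a 9.2 kcal/mol barrier. The blind guess of 12.0 kcal/mol for the barrier lies 2.8 kcal/mol over the calculated value. The barrier is counted from a single arrangement and conformer of the partners, and a lower one is not ruled out.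

The Wiberg bond orders were computed with GFN2-xTB. For the bond to the imidazole ring, the computed structure has a C5-N8 separation of 1.52 Å in the transition structure and a bond order of 0.82 for C5-N8. The bond from the alcohol oxygen to the acetyl carbon shows a bond order of 0.35 for O4-C5 and O4-C5 measuring 1.92 Å in the transition state. The guess of 1.75 Å for O4-C5 is 0.17 Å shorter than the calculated value. On the acetate oxygen, the computed structure has a bond order of 0.46 for H4-O6 and H4-O6 measuring 1.18 Å at the saddle. The bond that H4 keeps to the alcohol oxygen shows a bond order of 0.37 for O4-H4 and O4-H4 measuring 1.24 Å at the saddle point. The forecast of 1.20 Å for O4-H4 is 0.04 Å shorter than the calculated value. Zero-point energy is missing from the electronic energies, while a hydrogen moves in this step. Not drawn is a hydrogen bond at the end, from the former H4 to a carbonyl oxygen (one bond from C5). At the end of this path the imidazole has left the carbon; a shallow tetrahedral adduct on the way is not ruled out at the reference level.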